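Look at the ring in `C[C@H:8]1[S:9][CH:5]=[C:7]1C(F)(F)F`. You have four ring atoms: C8, S9, C5 and C7. C8 carries a methyl group and a hydrogen, and it is bonded to S9 and C7. C7 carries the trifluoromethyl group and is joined to C5 by the ring's double bond. C5 carries one hydrogen and is bonded to S9. What becomes of this ring? Here is the step as drawn: `C[C@H:8]1[S:9][CH:5]=[C:7]1C(F)(F)F>>C/[CH:8]=[C:7](\C(F)(F)F)[CH:5]=[S:9]`.

As drawn, from left to right, this step is a four-electron ring opening of a 2H-thiete.

Which bonds change? You can read that off the two sides. S9-C8 breaks, and the ring opens. S9-C5 rises to a double bond. C7-C8 rises to a double bond. C5-C7 drops to a single bond. The methyl group stays on C8, and the trifluoromethyl group stays on C7.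

Now for the energy. The saddle point and the minima on both sides were optimised at B3LYP-D3(BJ)/def2-SVP in gas phase, and every other level is a single point on those geometries. How high is the barrier at the geometry's own level? And how far does the number differ at each of the others? Energies are given in electronic energy at B3LYP-D3(BJ)/def2-SVP in the gas phase and a barrier is counted from the reactant at its lowest located minimum, unless something else is named.

Let us take the shifts before the barriers. What does the dispersion term do to the barrier? At B3LYP-D3(BJ)/def2-SVP, in electronic energy, the D3(BJ) dispersion term moves the barrier, counted from the reactant at its lowest located minimum, by 0.2 kcal/mol: the two values count as about the same. What about M06-2X/6-311+G(d,p)? Going from B3LYP-D3(BJ)/def2-SVP to M06-2X/6-311+G(d,p)//B3LYP-D3(BJ)/def2-SVP, in electronic energy in the gas phase, raises the barrier, counted from the reactant at its lowest located minimum, by 5.3 kcal/mol. And ωB97X-D/def2-SVP? Going from B3LYP-D3(BJ)/def2-SVP to ωB97X-D/def2-SVP//B3LYP-D3(BJ)/def2-SVP, in electronic energy in the gas phase, raises the barrier, counted from the reactant at its lowest located minimum, by 5.7 kcal/mol.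

How high, then, are the barriers themselves? Begin with the geometry's own level, where the calculation arrives at a 21.5 kcal/mol barrier in electronic energy above the reactant at its lowest located minimum at B3LYP-D3(BJ)/def2-SVP in the gas phase. For this same saddle point you next have a 21.7 kcal/mol barrier in electronic energy above the reactant at its lowest located minimum at B3LYP/def2-SVP//B3LYP-D3(BJ)/def2-SVP in the gas phase. Then comes a 26.8 kcal/mol barrier in electronic energy above the reactant at its lowest located minimum at M06-2X/6-311+G(d,p)//B3LYP-D3(BJ)/def2-SVP in the gas phase. The remaining entry is a 27.2 kcal/mol barrier in electronic energy above the reactant at its lowest located minimum at ωB97X-D/def2-SVP//B3LYP-D3(BJ)/def2-SVP in the gas phase.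

What about the two ends of the path, reactant against product? Keep the same order of levels. You start with a reaction energy of -4.2 kcal/mol in electronic energy between the reactant and the product, each at its lowest located minimum at B3LYP-D3(BJ)/def2-SVP in the gas phase. Beside it you write a reaction energy of -4.3 kcal/mol in electronic energy between the reactant and the product, each at its lowest located minimum at B3LYP/def2-SVP//B3LYP-D3(BJ)/def2-SVP in the gas phase. Then comes a reaction energy of -0.8 kcal/mol in electronic energy between the reactant and the product, each at its lowest located minimum at M06-2X/6-311+G(d,p)//B3LYP-D3(BJ)/def2-SVP in the gas phase. You finish with a reaction energy of -0.2 kcal/mol in electronic energy between the reactant and the product, each at its lowest located minimum at ωB97X-D/def2-SVP//B3LYP-D3(BJ)/def2-SVP in the gas phase.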